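Let us start with what the forecaster had on the desk: the two drawn molecules, the bonds that change, the level, the medium and the question asked. It had no number from the calculation, no length, no energy, no orbital. You begin in the same seat. Partner A is `C[CH:1]=[C:7]=O`, which bears C1 and C7, and partner B is `CC(C)[CH:6]=[O:9]`, which bears C6 and O9.

What can you read off the drawings? The product is drawn with a four-membered ring that holds one ring oxygen and a carbonyl group. Two bonds form, C1-C6 and C7-O9. The drawn double bonds C1-C7 and C6-O9 each drop to a single bond. C1 carries the methyl group, C6 carries the isopropyl group, and C7 keeps its own carbonyl oxygen.

Now take the forecaster's reasoning. It reasoned that C7 should be strongly electrophilic because it carries the cumulated carbonyl. It thought that O9 would be the nucleophilic end of partner B. The forecaster expected the C7-O9 bond to be well developed at the transition state, something like a stretched single bond. It expected C1-C6 to stay long, because that bond pairs the electron-rich terminus of partner A with the carbonyl carbon.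

What about the barrier? The forecaster reasoned that the methyl group on C1 should lower it slightly. It reasoned that the isopropyl group on C6 should nudge it upward. It argued that closing a four-membered ring should suffer from poor orbital overlap without a catalyst. And the look of the transition state? The forecaster concluded that it would be central, since C7-O9 should be well developed while C1-C6 should still be long.

Now open the calculation and walk along the path. Your first stop is the saddle point. The calculation locates one with a single imaginary frequency of 461i cm-1, and the path runs in one stage. Where do the atoms stand there? The optimised structure has C7-O9 at 1.79 Å at the transition state. The forecast of 1.85 Å for C7-O9 is 0.06 Å longer than the calculated value and counts as a hit. The carbon-carbon contact comes in with C1-C6 at 2.32 Å. The forecast of 2.35 Å for C1-C6 is 0.03 Å longer than the calculated value and counts as a hit. At the product end of the path you then find C7-O9 at 1.37 Å at the product end of the path and C1-C6 at 1.55 Å. What does the motion across the saddle look like? C7-O9 makes up 77% of the stretching of the two forming bonds in the imaginary mode, and C1-C6 makes up 23% of the stretching of the two forming bonds in the imaginary mode.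

Energies come next, and you need their convention first: the level is ωB97M-V/def2-TZVP//B3LYP-D3(BJ)/def2-SVP in the gas phase and the energies are given in free energy (low modes after Grimme, 1 atm), unless something else is named; a barrier is counted from the complex of the two partners. You may ask what each partner pays for its saddle-point shape. The electronic distortion energy of partner B at B3LYP-D3(BJ)/def2-SVP in the gas phase, 7.9 kcal/mol, is smaller than that of partner A, 20.1 kcal/mol. Look at the frontier orbitals, and you meet the HOMO of partner A at -6.2 eV at B3LYP-D3(BJ)/def2-SVP and the LUMO of partner B at -0.7 eV at B3LYP-D3(BJ)/def2-SVP. The gap from the HOMO of partner A to the LUMO of partner B at B3LYP-D3(BJ)/def2-SVP, 5.5 eV, is smaller than the gap from the HOMO of partner B to the LUMO of partner A at B3LYP-D3(BJ)/def2-SVP, 5.9 eV.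

How high is the climb from the complex of the two partners? On the geometries optimised at B3LYP-D3(BJ)/def2-SVP, the saddle point's and those of the minima on both sides, the barrier in free energy (low modes after Grimme, 1 atm) above the complex of the two partners in the gas phase comes to 27.7 kcal/mol at B3LYP-D3(BJ)/def2-SVP, 28.6 kcal/mol at M06-2X/6-31G(d), 25.2 kcal/mol at PBE0-D3(BJ)/def2-SVP, 30.2 kcal/mol at ωB97X-D/def2-SVP and 29.4 kcal/mol at ωB97M-V/def2-TZVP. The blind forecast of 33.0 kcal/mol for the barrier in free energy (low modes after Grimme, 1 atm) above the complex of the two partners at ωB97M-V/def2-TZVP//B3LYP-D3(BJ)/def2-SVP in the gas phase lies 3.6 kcal/mol over the calculated value. Across the whole step you find a reaction energy of -23.4 kcal/mol in free energy (low modes after Grimme, 1 atm) between the minima at the two ends of the path at ωB97M-V/def2-TZVP//B3LYP-D3(BJ)/def2-SVP in the gas phase.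

How far have the bonds come at the saddle point? The bond orders are of Wiberg's kind, in the IAO basis, at B3LYP-D3(BJ)/def2-SVP. The bond order of C1-C6 at the transition state, 0.30, is smaller than that of C7-O9, 0.43. The other two bonds that change carry a bond order of 1.39 for C1-C7 at the transition state and a bond order of 1.40 for C6-O9. Counted as progress, C7-O9 has made 40% of its change in bond order, and C1-C6 has made 31% of its change in bond order. The calculation also assigns a synchronicity of 0.87 at the transition state. On average the two forming bonds stand at 35% of their change in bond order at the transition state. The blind forecast that the transition state would be central does not hold: the transition state is early.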